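`C[C@H:5]1[CH:4]=[C:8](c2cccc(Cl)c2)[CH2:1][S:2]1(=O)=O>>C/[CH:5]=[CH:4]/[C:8](c1cccc(Cl)c1)=[CH2:1].O=[S:2]=O`

`CC(=O)OC[C:8]1=[CH:4][C@H:5](C)[S:2](=O)(=O)[CH2:1]1>>CC(=O)OC[C:8](/[CH:4]=[CH:5]/C)=[CH2:1].O=[S:2]=O`

As drawn, from left to right, either reaction is a cheletropic loss of sulfur dioxide from a 3-sulfolene to a diene.

Both members start from the same skeleton: a five-membered ring of four carbons and one sulfur, with two oxo oxygens on the sulfur. Around the ring run S2, C1, C8, C4 and C5. C1 is a methylene carbon, C5 is a stereocentre that carries a methyl group and one hydrogen, and C4 and C8 share the ring's double bond. The drawing shows two bonds breaking and none forming: C5-S2 breaks and C1-S2 breaks, which opens the ring and releases the sulfur with its two oxygens. Within the carbon chain, C5-C4 rises to a double bond, C8-C1 rises to a double bond, and C4-C8 drops to a single bond. The one group that differs stands on C8. In the 3-chlorophenyl member, C8 is bonded directly to a benzene ring with chlorine at the meta position; in the acetoxymethyl member, C8 carries a methylene carbon bearing the ester oxygen of an acetate. C8 holds no bond to sulfur. It is bonded directly to C1, and it lies two bonds from C5, the other carbon attached to S2. Each reaction gives sulfur dioxide and an open-chain diene, in which C1 is a terminal methylene carbon, C8 bears the varied group, and the double bond between C4 and C5 is drawn trans, with the methyl group on C5.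

Every barrier below is an electronic energy in the gas phase; a gap is called only where it is larger than 1.0 kcal/mol; the geometries come from B3LYP-D3(BJ)/def2-SVP for both levels; a barrier means, for both members, the height above the reactant at its lowest located minimum.

The 3-chlorophenyl member's barrier stands at 19.2 kcal/mol and the acetoxymethyl member's at 17.3 kcal/mol at B3LYP/def2-SVP: the two lie 1.9 kcal/mol apart, and the acetoxymethyl member has the lower barrier.

At B3LYP-D3(BJ)/def2-SVP one finds a barrier of 19.7 kcal/mol for the 3-chlorophenyl member and of 16.2 kcal/mol for the acetoxymethyl member, a gap of 3.5 kcal/mol with the acetoxymethyl member as the lower.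

The barriers move by +0.5 kcal/mol for the 3-chlorophenyl member and by -1.1 kcal/mol for the acetoxymethyl member between B3LYP/def2-SVP and B3LYP-D3(BJ)/def2-SVP: the gap (the acetoxymethyl member's barrier less the 3-chlorophenyl member's) goes from -1.9 kcal/mol to -3.5 kcal/mol and so moves by 1.6 kcal/mol.

For the 397 pairs counted in this class, which 293 reactions make up, barriers move by 0.7 kcal/mol in the median, gaps by 0.5 kcal/mol, each taken without its sign; in eight of ten pairs the gap moves by 1.1 kcal/mol at most; of the 246 pairs whose gap is called at B3LYP/def2-SVP, the order at B3LYP-D3(BJ)/def2-SVP is the same in 192, the reverse in none and too close to call in 54; the count takes in this pair too.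

With a further pair of the class in view, the gap at B3LYP-D3(BJ)/def2-SVP is estimated as the gap at B3LYP/def2-SVP, plus or minus 1.1 kcal/mol in eight cases of ten; against a gap's 0.5 kcal/mol, a barrier's own median move is 0.7 kcal/mol: more, but not twice as much; these numbers are on the change of level alone, not on how true either level is.

The gap of this pair moves by 1.6 kcal/mol, which lies beyond the 1.1 kcal/mol that covers eight cases of ten; and the order stands: the lower barrier is the acetoxymethyl member's at B3LYP/def2-SVP and at B3LYP-D3(BJ)/def2-SVP.

How often such an estimate holds was counted on some computed cases of the class; for further cases it may hold less often.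

Outside that comparison, on the same geometries, the more reliable ωB97M-V/def2-TZVP gives barriers of 32.4 kcal/mol for the 3-chlorophenyl member and 30.7 kcal/mol for the acetoxymethyl member.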